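How close can someone come to the transition state of this reaction with only the structures to go on?

The forecaster could see the structures, the bonds that change, the level of theory and the medium, and it could see no number from the calculation. Take the same drawing first: `[N-:5]=[N+:1]=[O:3].CN(C)C(=O)[C:4]1=[CH:8]CCC1>>CN(C)C(=O)[C@:4]12CCC[C@H:8]1[O:3][N:1]=[N:5]2`. As drawn, from left to right, this step is a 1,3-dipolar cycloaddition of nitrous oxide to an alkene. Partner A is `[N-:5]=[N+:1]=[O:3]`, which bears N1, O3 and N5, and partner B is `CN(C)C(=O)[C:4]1=[CH:8]CCC1`, which bears C4 and C8.

Read the drawing atom by atom. In partner A, N1 stands in the middle, with O3 on one side and N5 on the other. In partner B, C4 and C8 are the two carbons of the ring double bond; C4 carries the dimethylamide group and C8 carries a hydrogen. The carbon ring of partner B has five atoms. Two new bonds form, O3-C8 and N5-C4. C8-C4 drops to a single bond, and O3-N1 drops to a single bond as well. The drawn product has a new ring of five atoms, made of O3, N1, N5, C4 and C8, fused to the carbon ring along C8-C4.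

The forecaster reasoned that nitrous oxide was a poor dipole with strong bonds. It expected the bending of partner A into a bonding shape to be costly, and it reasoned that the barrier would carry that cost. The forecaster thought that the dimethylamide group on C4 would steer N5 toward C8, so the drawn pairing of N5 with C4 would be a mismatch. It judged that this mismatch would leave O3-C8 the shorter of the two forming bonds and N5-C4 the longer. It expected both forming bonds to stand inside contact distance and to remain apart from their product lengths. The forecaster concluded that the transition state would be central.

What does the calculation do with this drawing? Along the path the bonds change in one stage. The optimised saddle point has an O3-C8 distance of 2.08 Å at the transition state. The forecast of 2.05 Å for O3-C8 turned out 0.03 Å too short, which counts as a hit. For the bond at the nitrogen end, the same structure has an N5-C4 distance of 2.10 Å. The forecast of 2.30 Å for N5-C4 turned out 0.20 Å too long. The product holds an O3-C8 distance of 1.45 Å at the product end of the path and an N5-C4 distance of 1.48 Å.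

How far have the bonds come at the saddle point? A word on the scale comes first: the charges are IAO charges and the bond orders are of Wiberg's kind, in the IAO basis, at B3LYP-D3(BJ)/def2-SVP. The two new bonds show an O3-C8 bond order of 0.32 at the transition state and an N5-C4 bond order of 0.38. The bonds already present in the partners show an O3-N1 bond order of 1.39, a C8-C4 bond order of 1.42 and an N5-N1 bond order of 2.11. O3-C8 has covered 35% of the way to its product bond order, and N5-C4 has covered 39% of the way to its product bond order. On average the two forming bonds stand at 37% of their change in bond order. The blind forecast that the transition state would be central does not hold: the transition state is early.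

Now the frontier orbitals of the two partners. The calculation places the HOMO of partner B at -6.3 eV at B3LYP-D3(BJ)/def2-SVP and the LUMO of partner A at -0.5 eV at B3LYP-D3(BJ)/def2-SVP. The gap from the HOMO of partner A to the LUMO of partner B at B3LYP-D3(BJ)/def2-SVP, 9.1 eV, is larger than the gap from the HOMO of partner B to the LUMO of partner A at B3LYP-D3(BJ)/def2-SVP, 5.8 eV. On charge at the saddle point, partner B has given up 0.16 e of charge at the transition state, and partner A has taken up 0.16 e of charge at the transition state.

Energy comes next, and one convention goes with it: here the level is B3LYP-D3(BJ)/def2-TZVP//B3LYP-D3(BJ)/def2-SVP in the gas phase, energies are told in electronic energy and a barrier is measured from the complex of the two partners, save where something else is named. The step as a whole comes out with a reaction energy of -5.5 kcal/mol in electronic energy between the minima at the two ends of the path at B3LYP-D3(BJ)/def2-TZVP//B3LYP-D3(BJ)/def2-SVP in the gas phase. What does it cost to bring the two partners into their saddle-point shapes? The electronic distortion energy of partner B at B3LYP-D3(BJ)/def2-SVP in the gas phase, 10.7 kcal/mol, is smaller than that of partner A, 32.2 kcal/mol. The 32.2 kcal/mol of electronic energy to distort partner A, the 10.7 kcal/mol of electronic energy to distort partner B and the electronic interaction energy of -21.2 kcal/mol between them add up to the barrier of 21.7 kcal/mol in electronic energy above the separated molecules at B3LYP-D3(BJ)/def2-SVP in the gas phase. The same structures give a barrier that comes to 24.4 kcal/mol in electronic energy above the complex of the two partners at B3LYP-D3(BJ)/def2-SVP in the gas phase. One caution: in a basis of this size each partner borrows the other's basis functions once the two are close, which lowers the complex and the transition state by a few kcal/mol against the separated molecules (basis-set superposition).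

Last comes the height of the barrier across several methods, all on those same structures. One method gives a barrier that comes to 25.9 kcal/mol in electronic energy above the complex of the two partners at B3LYP/6-31G(d)//B3LYP-D3(BJ)/def2-SVP in the gas phase. Another gives a barrier that comes to 29.3 kcal/mol in electronic energy above the complex of the two partners at ωB97X-D/6-311+G(d,p)//B3LYP-D3(BJ)/def2-SVP in the gas phase. A third gives a barrier that comes to 32.0 kcal/mol in electronic energy above the complex of the two partners at ωB97X-D/def2-TZVP//B3LYP-D3(BJ)/def2-SVP in the gas phase. The series closes with a barrier that comes to 27.2 kcal/mol in electronic energy above the complex of the two partners at B3LYP-D3(BJ)/def2-TZVP//B3LYP-D3(BJ)/def2-SVP in the gas phase. The blind forecast of 26.5 kcal/mol for the barrier in electronic energy above the complex of the two partners at B3LYP-D3(BJ)/def2-TZVP//B3LYP-D3(BJ)/def2-SVP in the gas phase turned out 0.7 kcal/mol too low, which counts as a hit. With the geometries unchanged, a better level, ωB97M-V/def2-TZVP, gives this step a barrier of 29.0 kcal/mol above the complex of the two partners and a reaction energy of -14.3 kcal/mol.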